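The diene partner `N#C[c:9]1[cH:4][cH:2]o[cH:1]1` is a five-membered ring with one oxygen atom. C1 and C2 are the two ring carbons bonded to that oxygen, and each carries a hydrogen. C9 bears a cyano group and is bonded to C1; C4 carries a hydrogen and is bonded to C2. The second partner `N#C[C:6]#[CH:7]` has a carbon-carbon triple bond, with a cyano group on C6 and a hydrogen on C7. The ring can add across the triple bond through C1 and C2, and the alkyne can be turned in two ways.

On path 1 the new bonds are C2-C7 and C1-C6, which gives `N#C[C:9]1=[CH:4][C@@H:2]2O[C@H:1]1[C:6](C#N)=[CH:7]2`; the cyano-bearing C6 is then joined to C1, the neighbour of the cyano-bearing C9. On path 2 the new bonds are C2-C6 and C1-C7, which gives `N#C[C:9]1=[CH:4][C@H:2]2O[C@@H:1]1[CH:7]=[C:6]2C#N`; here C6 is joined to C2, and the hydrogen-bearing C7 is joined to C1. In both products an oxygen bridge spans C1 and C2. On either path C4-C9 rises to a double bond, while C2-C4 and C9-C1 each change to a single bond as drawn, and the bond between C6 and C7 is drawn double in the product. On either path the reacting atoms form a ring of six atoms at the transition state.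

From the structures alone, the forecaster reasoned that the cyano group on C9 should enlarge the frontier orbital coefficient on the adjacent C1. It reasoned that the alkyne should carry its larger coefficient on C7, the carbon without the cyano group. Joining C1 to C7 would then pair the two large coefficients. The forecaster argued that the other orientation would bring two cyano-bearing carbons close together, on either side of C1, with their dipoles expected to work against the forming bond. The forecaster expected that path 2 would have the lower barrier.

For the energies, the level is ωB97M-V/def2-TZVP//B3LYP-D3(BJ)/def2-SVP in the gas phase and the energies are given in electronic energy, unless something else is named; a barrier is counted from the separated molecules. On the barriers, the blind forecast that path 2 would have the lower barrier does not hold: the barrier in electronic energy above the separated molecules at ωB97M-V/def2-TZVP//B3LYP-D3(BJ)/def2-SVP in the gas phase on path 2, 24.0 kcal/mol, and that on path 1, 23.9 kcal/mol, are about the same. Set against each other, the barrier in electronic energy above the separated molecules at ωB97M-V/def2-TZVP//B3LYP-D3(BJ)/def2-SVP in the gas phase of path 1 and that of path 2 lie 0.1 kcal/mol apart, which counts as about the same. By these energies, path 1 and path 2 lie too close to name a winner.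

The geometries of the two saddle points come next. The optimised structure of path 1 has C2-C7 at 2.01 Å and C1-C6 at 2.32 Å at the transition state of path 1. That of path 2 has C2-C6 at 2.52 Å and C1-C7 at 1.89 Å at the transition state of path 2. For the extent of bonding, by bond order is meant the Wiberg bond order in the IAO basis, at B3LYP-D3(BJ)/def2-SVP. On path 1, C2-C7 stands at 48% of its change in bond order at the transition state of path 1, and C1-C6 stands at 32% of its change in bond order. On path 2, C1-C7 stands at 55% of its change in bond order at the transition state of path 2, and C2-C6 stands at 24% of its change in bond order. Within this second saddle point, at the transition state of path 2, C2-C6 is less advanced than C1-C7. As to the place of the saddle points along the way, the transition state is early in both paths.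

The product side is the next question: the reaction energy in electronic energy between the separate, relaxed molecules of the two sides at ωB97M-V/def2-TZVP//B3LYP-D3(BJ)/def2-SVP in the gas phase on path 2, -17.3 kcal/mol, and that on path 1, -16.8 kcal/mol, are about the same. The geometries were optimised with another functional, and its own energies can be set beside those above: the barrier in electronic energy above the separated molecules at B3LYP-D3(BJ)/def2-SVP in the gas phase on path 1, 20.1 kcal/mol, is higher than that on path 2, 17.9 kcal/mol.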